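The bonds to be made and broken can be read off the reaction as drawn, `[O:4]=[CH:6][CH2:8][SiH3:3]>>[O:4]([CH:6]=[CH2:8])[SiH3:3]`: Si3-O4 has to be made and Si3-C8 has to be broken. The step drawn here, read from left to right, is a 1,3-shift of a silyl group from carbon to oxygen.

One molecule goes in and one comes out, and the two hold the same atoms; nothing is added and nothing is lost. The reactant, `[O:4]=[CH:6][CH2:8][SiH3:3]`, is a small aldehyde built on an open chain of four heavy atoms: O4, C6, C8 and Si3, in that order. O4 is the carbonyl oxygen. It is doubly bonded to C6 and bears nothing else. C6 is the aldehyde carbon, and besides O4 and C8 it bears one hydrogen. C8 is a methylene carbon standing between C6 and Si3, with two hydrogens. Si3 ends the chain: it is bonded to C8 and bears three hydrogens. Every position off the chain is taken by hydrogen, and the molecule has no ring and no formal charge.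

Silicon changes partner in this step, from C8 to O4, and its three hydrogens stay on it. No hydrogen changes atom. The C8-C6 bond rises to a double bond. The C6-O4 bond drops to a single bond.

The product, `[CH2:8]=[CH:6][O:4][SiH3:3]`, is a silyl enol ether whose chain now runs Si3, O4, C6, C8. New in it are the Si3-O4 bond and the C8-C6 double bond: O4 now bears silicon and C6, and C8 is a methylene end that bears no silicon.

Gas phase, electronic energies, barriers from the reactant at its lowest located minimum; the geometries come from B3LYP-D3(BJ)/def2-SVP. This step's barrier is 33.3 kcal/mol at B3LYP/def2-SVP and 33.2 kcal/mol at B3LYP-D3(BJ)/def2-SVP: it moves by -0.1 kcal/mol. Among the 83 steps of its class computed alike the median move is +1.0 kcal/mol; between +0.1 kcal/mol and +1.7 kcal/mol lie eight of ten: this step lies under the lower end of that span. In eight of ten or more of these steps the class's median, added to the barrier at B3LYP/def2-SVP, gave the barrier at B3LYP-D3(BJ)/def2-SVP to within 0.9 kcal/mol: on a next step of the class computed alike allow for that much. For this step the sum did not come within the allowance: 34.3 kcal/mol, 1.1 kcal/mol from its barrier at B3LYP-D3(BJ)/def2-SVP; taken as it is, the barrier at B3LYP/def2-SVP misses that at B3LYP-D3(BJ)/def2-SVP by 0.1 kcal/mol; this step is itself among the 83 steps counted.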